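What happens, bond by bond, when this bicyclic compound gives off carbon dioxide?

Take it slowly, and keep the drawing beside you. We begin at the reactant end of the path, where all the bonds of the left-hand structure stand: `O=[C:7]1[O:5][C@@H:9]2[CH:6]=[CH:11][C@@:1]1(C(F)(F)F)[CH:8]=[C:3]2Br>>O=[C:7]=[O:5].FC(F)(F)[c:1]1[cH:11][cH:6][cH:9][c:3](Br)[cH:8]1`. As drawn, from left to right, this step is a retro-Diels-Alder loss of carbon dioxide from the bicyclic adduct of a 2-pyrone and an alkyne.

Each reacting atom has a label, and the labels stay the same on both sides of the arrow, so you can trace every atom across. Read the reactant atom by atom. C1 and C9 are the two bridgeheads. Count the neighbours of C1: C7, C11, C8 and the carbon of the trifluoromethyl group. Count those of C9: O5, C6, C3 and a hydrogen. Three bridges join these two atoms. One is C7 and O5, where C7 is the carbonyl carbon. One is C11 and C6, drawn with a double bond between them. The third is C8 and C3, also drawn with a double bond, and C3 carries the bromine.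

Now look to the right of the arrow. Two bonds must break: C1-C7 and C9-O5. C7 then leaves with its two oxygen atoms as carbon dioxide. The other product keeps a single ring of six carbon atoms and has no bridge left. The trifluoromethyl group stays on C1, and the bromine stays on C3.

Before we walk along the path, two conventions. For what comes, energies are given in electronic energy at B3LYP-D3(BJ)/def2-SVP in the gas phase, unless something else is named, and a barrier is counted from the minimum at the reactant end of the path. Likewise, the charges are IAO charges and the bond orders are of Wiberg's kind, in the IAO basis.

Keep your eye on the two breaking bonds, C1-C7 and C9-O5. 27% into the stretch of the path in which the bonds change, the electronic energy at B3LYP-D3(BJ)/def2-SVP in the gas phase stands at 14.2 kcal/mol above the minimum at the reactant end of the path; C1-C7 is 1.75 Å long (bond order 0.68), C9-O5 is 1.81 Å long (0.59).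

Where does the transition state lie? The transition state comes at 36% of the stretch of the path in which the bonds change.

How high is that saddle point? The climb comes out as a 15.5 kcal/mol barrier in electronic energy above the minimum at the reactant end of the path at B3LYP-D3(BJ)/def2-SVP in the gas phase. Beside it stands a 20.3 kcal/mol barrier in electronic energy above the minimum at the reactant end of the path at ωB97M-V/def2-TZVP//B3LYP-D3(BJ)/def2-SVP in the gas phase.

How far have the bond changes come at the transition state? Judged by how far the bond changes have come at the transition state, 41% on average (under 40% early, over 60% late), the transition state is central; the per cent of the stretch says where it lies on the way, which is another measure. The path runs in one stage.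

Then return to C1-C7 and C9-O5 once more. 73% into the stretch of the path in which the bonds change, the electronic energy at B3LYP-D3(BJ)/def2-SVP in the gas phase stands at 4.6 kcal/mol below the minimum at the reactant end of the path; C1-C7 is 2.15 Å long (bond order 0.19), C9-O5 is 2.17 Å long (0.09). At 73% of that stretch the path is not yet at its end: the energy there lies 51.1 kcal/mol above the minimum at the product end of the path. The whole step carries a reaction energy in electronic energy between the minima at the two ends of the path at B3LYP-D3(BJ)/def2-SVP in the gas phase that comes to -55.7 kcal/mol.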